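`CC[S@:1]([CH2:9][CH3:3])=[N:4]S(=O)(=O)CC(=O)OC`

Sulfur S1 carries two ethyl groups and is drawn double-bonded to N4, and N4 carries a sulfonyl group: `CC[S@:1]([CH2:9][CH3:3])=[N:4]S(=O)(=O)CC(=O)OC>>[CH2:3]=[CH2:9].CC[S:1][NH:4]S(=O)(=O)CC(=O)OC`.

The step drawn here, read from left to right, is a syn elimination of a sulfilimine over five centres, the nitrogen taking the beta hydrogen, giving an alkene and a sulfenamide.

One ethyl group has labels: C9 is its carbon on S1 and C3 its end carbon (one of the hydrogens on C3 is called H3 here). The other ethyl group on S1 has none. The sulfonyl sulfur has two oxo oxygens and a methylene carbon, and that carbon bears a methyl ester. The right-hand side holds two molecules. One is ethene, made of C3 and C9. The other is the sulfenamide: S1 with its remaining ethyl group, single-bonded to N4, which bears the former H3 and the sulfonyl group. H3 passes from C3 to N4: H3-C3 breaks and H3-N4 forms. C9-S1 breaks, and C3-C9 rises to a double bond. The sulfur-nitrogen link is drawn double on the left and single on the right.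

Each barrier stands above the reactant at its lowest located minimum; the level is B3LYP-D3(BJ)/def2-SVP throughout, and the kind of energy is electronic; every structure stays as optimised in the gas phase; a solvent model changes the energy alone. In the gas phase this step's barrier is 22.0 kcal/mol; in a conductor-like polarizable continuum model of toluene it is 24.1 kcal/mol, and the shift is +2.1 kcal/mol. In the class as counted, 75 steps, the shifts centre on a median of +1.7 kcal/mol, with eight of ten inside +0.7 kcal/mol to +2.5 kcal/mol; this step belongs to those counted and lies within that span. As for a further step of this class, its barrier in the gas phase plus 1.7 kcal/mol stands for the one in the conductor-like model of toluene, plus or minus 1.0 kcal/mol, the span's greatest distance from the median; the margin is as wide as the shift scatters in the class and says nothing of a model's accuracy; at 1.0 kcal/mol the margin is over half of the median's 1.7 kcal/mol: the rule says which way the barrier shifts rather than how far. For the step at hand, 22.0 kcal/mol plus 1.7 kcal/mol gives 23.7 kcal/mol; in the conductor-like model of toluene the calculation finds 24.1 kcal/mol, and that leaves 0.4 kcal/mol, inside the margin; had nothing been added, 2.1 kcal/mol would lie between the two. This step's gas-phase barrier is better taken from ωB97M-V/def2-TZVP, which on the same geometries gives 33.1 kcal/mol.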